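`O=[N+]([O-])c1ccc(/[CH:6]=[CH:9]/[CH2:4][SiH3:7])cc1>>O=[N+]([O-])c1ccc([C@H:6]([CH:9]=[CH2:4])[SiH3:7])cc1`

`FC(F)(F)c1ccc(/[CH:6]=[CH:9]/[CH2:4][SiH3:7])cc1>>FC(F)(F)c1ccc([C@@H:6]([CH:9]=[CH2:4])[SiH3:7])cc1`

Each of the two reactions drawn here, read from left to right, is a 1,3-silyl shift of an allylsilane.

The same allylsilane skeleton runs through both reactions, and the same atoms take part. In the 4-nitrophenyl member and the 4-(trifluoromethyl)phenyl member alike, the starting material is an aryl ring carrying a three-carbon chain: C6 is attached to the ring, C6 and C9 share a trans double bond, and C4 is a methylene carbon holding the silyl group through Si7, which also carries three hydrogens. Silicon changes carbons at the two ends of the chain: the new bond Si7-C6 forms and Si7-C4 breaks, in the same step. Along the chain, C9-C6 drops to a single bond and C4-C9 rises to a double bond. The one thing changed is the group on C6: a 4-nitrophenyl ring in one member, a 4-(trifluoromethyl)phenyl ring in the other. C6 takes on the bond to silicon, and the ring is attached directly to that reacting atom. The part that differs, a nitro group in one and a trifluoromethyl group in the other, stands at the para position of that ring, further off from the reacting atoms. Each product is a branched allylsilane: C6 carries the aryl ring, the silyl group, one hydrogen and a vinyl group made of C9 and C4.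

Both members' barriers are counted from the reactant at its lowest located minimum; one set of geometries, from the gas phase, serves both media; the barriers are told in electronic energy, all of them at B3LYP-D3(BJ)/def2-SVP; at 1.0 kcal/mol or less a gap counts as too close to call.

In the gas phase, the 4-nitrophenyl member has a barrier of 46.6 kcal/mol and the 4-(trifluoromethyl)phenyl member one of 47.5 kcal/mol; the gap, 0.9 kcal/mol, is too close to call.

The barriers in a conductor-like polarizable continuum model of toluene are 45.7 kcal/mol for the 4-nitrophenyl member and 46.9 kcal/mol for the 4-(trifluoromethyl)phenyl member; the 4-nitrophenyl member's is the lower by 1.2 kcal/mol.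

The change from the gas phase to the conductor-like model of toluene moves the 4-nitrophenyl member's barrier by -0.9 kcal/mol and the 4-(trifluoromethyl)phenyl member's by -0.6 kcal/mol; the 4-(trifluoromethyl)phenyl member's barrier less the 4-nitrophenyl member's makes a gap of +0.9 kcal/mol before the change and of +1.2 kcal/mol after, a move of 0.3 kcal/mol.

With 245 pairs of 186 reactions of this class counted, 0.6 kcal/mol is the median size of a barrier's move and 0.2 kcal/mol that of a gap's; eight of ten gaps move by 0.5 kcal/mol or less; 158 of the pairs have a gap that is called in the gas phase: in the conductor-like model of toluene the order is kept in 154 of these, turned round in none and too close to call in 4; the count holds this pair too.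

Where a further pair of the class comes in, what the gap is in the gas phase serves as the estimate in the conductor-like model of toluene, and 0.5 kcal/mol is what eight of ten keep within; a single barrier is another matter: its median move, 0.6 kcal/mol, is at least twice the gap's, 0.2 kcal/mol; the 0.5 kcal/mol comes from the spread of the gaps' moves and holds nothing of the error of the continuum model.

This pair's own move of the gap, 0.3 kcal/mol, lies within the 0.5 kcal/mol of eight in ten; the order of the two is too close to call in the gas phase and called in the conductor-like model of toluene, with the 4-nitrophenyl member the lower.

How often such an estimate holds was counted on some computed cases of the class; for further cases it may hold less often.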